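`Br[C:3]#[CH:8].C[S:5][OH:7]`

Two bonds have to form, C8-H7 and C3-S5, and one has to break, O7-H7, in `Br[C:3]#[CH:8].C[S:5][OH:7]>>C[S@@:5]([C:3](Br)=[CH2:8])=[O:7]`. As drawn, from left to right, this step is a syn addition of a sulfenic acid to an alkyne over five centres, giving the vinyl sulfoxide. The alkyne is bromoacetylene: C3 carries the bromine, C8 carries one hydrogen, and a triple bond joins them. The sulfenic acid is methanesulfenic acid: S5 carries a methyl group and a single bond to O7, which carries H7. In the product C8 is a methylene end, and C3 bears the bromine and S5. The C8-C3 triple bond of the alkyne is a double bond there. The sulfur-oxygen bond is drawn single in the acid and double in the sulfoxide, where S5 is a stereocentre drawn with one configuration. As its zero a barrier has the separated molecules; a solvent model enters by single points alone, on the geometries optimised in the gas phase; every barrier here is an electronic energy at B3LYP-D3(BJ)/def2-SVP. This step's barrier is 4.1 kcal/mol in the gas phase and 7.3 kcal/mol in a conductor-like polarizable continuum model of acetonitrile: a change of +3.2 kcal/mol. Among the steps counted for the class, 338 in all, the median shift of the barrier is +3.0 kcal/mol; eight of ten lie between +2.3 kcal/mol and +3.7 kcal/mol; this step belongs to those counted and lies within that span. When a further step of the class is taken up, the estimate of the barrier in the conductor-like model of acetonitrile is the value in the gas phase plus 3.0 kcal/mol, in most cases within 0.7 kcal/mol, the span's greatest distance from the median; such a margin leaves the continuum model's own error aside. With this step's own numbers the rule reads 4.1 kcal/mol plus 3.0 kcal/mol, or 7.1 kcal/mol, beside 7.3 kcal/mol computed in the conductor-like model of acetonitrile, so that 0.2 kcal/mol lies between the two, inside the margin; the barrier in the gas phase, left as it is, lies 3.2 kcal/mol from the value computed in the conductor-like model of acetonitrile.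

How often such an estimate holds was counted on some computed cases of the class; for further cases it may hold less often.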